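Picture the forecaster's first thought on seeing the two structures: the forecaster reasoned that a flat, conjugated five-membered ring would have to be folded into a bicyclic cage. Here is what you can read off the drawing yourself. The reactant `N[c:1]1o[cH:8][c:5](N)[c:2]1O` is a ring of five atoms, four carbons and one oxygen. C1 and C8 are the two carbons joined to that oxygen. In the product `N[C:1]12O[CH:8]1[C:5](N)=[C:2]2O` a new bond, C1-C8, closes across the ring. That leaves the oxygen, C1 and C8 in a ring of three atoms, and C1, C2, C5 and C8 in a ring of four. No bond of the reactant is broken.

What did the forecaster make of this? The forecaster argued that the delocalisation of the flat ring would be given up while two small rings are built at once. It reasoned that such a change should cost a great deal of energy, so the barrier should lie beyond what heat alone would readily supply. The forecaster thought that the amino group on C1 might help a little as that carbon becomes pyramidal. It reasoned that the other two substituents would ease the loss of delocalisation only slightly. From the costly product the forecaster inferred that the transition state should look like the product. For the same reason the forecaster expected the gap between C1 and C8 to be closed for the greater part of its way at the saddle point.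

Now to the calculation, and you begin with geometry. How close are the two carbons at the top of the path? The optimised saddle point has a C1-C8 distance of 1.84 Å at the transition state, and the path ends with a C1-C8 distance of 1.47 Å at the product end of the path. On that distance, the blind forecast of 1.85 Å for C1-C8 at the transition state is 0.01 Å longer than the calculated value and counts as a hit.

How high is the climb? You need a convention before any energy: energies are given in electronic energy at ωB97M-V/def2-TZVP//B3LYP-D3(BJ)/def2-SVP in the gas phase, unless something else is named, and a barrier is counted from the minimum at the reactant end of the path. For the closing of the bicycle the calculation finds a barrier of 73.9 kcal/mol in electronic energy above the minimum at the reactant end of the path at ωB97M-V/def2-TZVP//B3LYP-D3(BJ)/def2-SVP in the gas phase. The blind forecast of 56.0 kcal/mol for the barrier in electronic energy above the minimum at the reactant end of the path at ωB97M-V/def2-TZVP//B3LYP-D3(BJ)/def2-SVP in the gas phase lies 17.9 kcal/mol under the calculated value. The product side of the path comes with a reaction energy of 53.1 kcal/mol in electronic energy between the minima at the two ends of the path at ωB97M-V/def2-TZVP//B3LYP-D3(BJ)/def2-SVP in the gas phase.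

Where along the way does the saddle point stand? One more convention: charges are IAO charges and bond orders are Wiberg bond orders in the IAO basis, at B3LYP-D3(BJ)/def2-SVP. As for the course of the path, the path has a single stage. The new contact shows a C1-C8 bond order of 0.48 at the transition state, and C1-C8 has made 47% of its change in bond order. Around the four-membered ring you find a C1-C2 bond order of 0.96, a C2-C5 bond order of 1.57 and a C5-C8 bond order of 0.99. The charges of the two closing carbons can be followed too. C1 carries 0.25 e on C1 at the reactant end of the path and 0.38 e on C1 at the transition state. C8 carries -0.10 e on C8 at the reactant end of the path and -0.24 e on C8 at the transition state. On the position of the saddle point along the path, the blind forecast that the transition state would be late does not hold: the saddle point is central.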